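`Fc1cccc([C:5](/[CH:4]=[CH:7]\[CH:9]=[CH2:8])=[CH:10]/[CH:11]=[CH2:2])c1`

The bond to be made is C8-C2 and, as drawn, no bond has to be broken: `Fc1cccc([C:5](/[CH:4]=[CH:7]\[CH:9]=[CH2:8])=[CH:10]/[CH:11]=[CH2:2])c1>>Fc1cccc([C:5]2=[CH:4]/[CH:7]=[CH:9]\[CH2:8][CH2:2]/[CH:11]=[CH:10]\2)c1`. C8 and C2 are the two methylene ends of the chain, and C8-C2 closes the ring. C8-C9, C7-C4, C5-C10 and C11-C2 drop to a single bond. C9-C7, C4-C5 and C10-C11 rise to a double bond. The aryl group with its fluorine stays on C5 throughout. As drawn, from left to right, this step is an 8 pi electrocyclic ring closure of an octatetraene. The barrier is counted from the lowest conformer of the tetraene; the reactant end of the computed path is a coiled form of the chain that lies above that conformer, so a height counted from that end is smaller and is not the barrier of the reaction.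

Several questions are open. How high is the barrier of this step? Which kind of energy is meant when a height is quoted, and from which point on the energy profile does the count begin? Does each added term move the height up or down, and by how much? Here the level is ωB97M-V/def2-TZVP//B3LYP-D3(BJ)/def2-SVP in the gas phase, energies are told in electronic energy and a barrier is measured from the reactant at its lowest located minimum, save where something else is named. The bare electronic energy gives the step a 16.7 kcal/mol barrier above the reactant at its lowest located minimum, in electronic energy at ωB97M-V/def2-TZVP//B3LYP-D3(BJ)/def2-SVP in the gas phase.

Zero-point energy is the next term to enter. With it the step carries a 17.4 kcal/mol barrier above the reactant at its lowest located minimum, in electronic energy with zero-point energy at ωB97M-V/def2-TZVP//B3LYP-D3(BJ)/def2-SVP in the gas phase. The barrier, counted from the reactant at its lowest located minimum, moves by 0.7 kcal/mol when electronic energy with zero-point energy takes the place of electronic energy at B3LYP-D3(BJ)/def2-SVP in the gas phase: the two values count as about the same. The enthalpy of activation is the difference in enthalpy between the transition state and the reactant, the heat taken up on reaching the saddle point at constant pressure. For this step the calculation arrives at a 16.4 kcal/mol barrier above the reactant at its lowest located minimum, in enthalpy at ωB97M-V/def2-TZVP//B3LYP-D3(BJ)/def2-SVP in the gas phase. The barrier, counted from the reactant at its lowest located minimum, moves by 0.3 kcal/mol when enthalpy takes the place of electronic energy at B3LYP-D3(BJ)/def2-SVP in the gas phase: the two values count as about the same.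

Free energy is the next kind. In the harmonic treatment the step has a 19.1 kcal/mol barrier above the reactant at its lowest located minimum, in free energy (harmonic, 1 atm) at ωB97M-V/def2-TZVP//B3LYP-D3(BJ)/def2-SVP in the gas phase. The barrier, counted from the reactant at its lowest located minimum, rises by 2.4 kcal/mol when free energy (harmonic, 1 atm) takes the place of electronic energy at B3LYP-D3(BJ)/def2-SVP in the gas phase. A different handling of the low modes brings an 18.6 kcal/mol barrier above the reactant at its lowest located minimum, in free energy (low modes after Grimme, 1 atm) at ωB97M-V/def2-TZVP//B3LYP-D3(BJ)/def2-SVP in the gas phase. The barrier, counted from the reactant at its lowest located minimum, rises by 1.9 kcal/mol when free energy (low modes after Grimme, 1 atm) takes the place of electronic energy at B3LYP-D3(BJ)/def2-SVP in the gas phase. The standard state is the last choice in this series. With the other standard state, the harmonic treatment yields a 19.1 kcal/mol barrier above the reactant at its lowest located minimum, in free energy (harmonic, 1 M) at ωB97M-V/def2-TZVP//B3LYP-D3(BJ)/def2-SVP in the gas phase. The low-mode handling under that standard state yields an 18.6 kcal/mol barrier above the reactant at its lowest located minimum, in free energy (low modes after Grimme, 1 M) at ωB97M-V/def2-TZVP//B3LYP-D3(BJ)/def2-SVP in the gas phase.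

The zero of the count is a separate question from the kind of energy. A single molecule reacts here, so the count starts from a form of that molecule. Every height so far starts from the reactant at its lowest located minimum. The minimum at the reactant end of the path is a starting point of its own, and from it the step has an 8.1 kcal/mol barrier above the minimum at the reactant end of the path, in electronic energy at ωB97M-V/def2-TZVP//B3LYP-D3(BJ)/def2-SVP in the gas phase.

Where does the step lead? It ends at `Fc1cccc(C2=C/C=C\CC/C=C\2)c1`, which carries an eight-membered ring. The step has a reaction energy of -25.0 kcal/mol between the minima at the two ends of the path, in electronic energy at ωB97M-V/def2-TZVP//B3LYP-D3(BJ)/def2-SVP in the gas phase. The same step shows a reaction energy of -23.3 kcal/mol between the minima at the two ends of the path, in electronic energy at B3LYP-D3(BJ)/def2-SVP in the gas phase.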